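How high is the barrier of the step `O=[N+]([O-])c1ccc([C:3](=[CH2:1])/[CH:8]=[CH:11]\[CH:7]=[CH:9]/[CH3:4])cc1>>O=[N+]([O-])c1ccc(/[C:3]([CH3:1])=[CH:8]/[CH:11]=[CH:7]\[CH:9]=[CH2:4])cc1`, counted in each kind of energy, and where does the step lead?

C1 is a methylene end, doubly bonded to C3. C3 also carries C8 and a benzene ring with a nitro group in the para position. C4 is a methyl carbon bonded to C9, and it bears H4. Between C3 and C9 lie C8, C11 and C7, and the chain from C1 to C4 holds three double bonds: C3-C1, C8-C11 and C7-C9. The H4-C1 bond forms and the H4-C4 bond breaks. C4-C9 rises to a double bond, C7-C11 rises to a double bond and C8-C3 rises to a double bond. C9-C7 drops to a single bond, C11-C8 drops to a single bond and C3-C1 drops to a single bond.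

The step drawn here, read from left to right, is a [1,7]-sigmatropic hydrogen shift.

The forecaster pictured a helical transition structure with H4 shared between the two ends. The forecaster reasoned that this transition state would be essentially neutral and that the nitro group would neither stabilize nor destabilize it much. It expected the aryl group to act as a bystander at the barrier. For the reaction energy, the forecaster reasoned that gaining a trisubstituted alkene would roughly offset creating a terminal one. It thought that the former methyl group would be more at ease in the product, which would tip the balance slightly toward that side. The forecaster concluded that the step would be close to thermoneutral and marginally downhill.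

One convention comes first: unless something else is named, an energy here is an electronic energy at ωB97M-V/def2-TZVP on geometries from B3LYP-D3(BJ)/def2-SVP in the gas phase, and a barrier is counted from the reactant at its lowest located minimum. The calculation gives a barrier in electronic energy above the reactant at its lowest located minimum at ωB97M-V/def2-TZVP//B3LYP-D3(BJ)/def2-SVP in the gas phase that comes to 26.2 kcal/mol. On the barrier: the blind forecast of 26.0 kcal/mol for the barrier in electronic energy above the reactant at its lowest located minimum at ωB97M-V/def2-TZVP//B3LYP-D3(BJ)/def2-SVP in the gas phase was 0.2 kcal/mol too low, which counts as a hit.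

Zero-point energy is the vibrational energy that a molecule keeps even at its lowest vibrational level. This next kind of energy brings a barrier in electronic energy with zero-point energy above the reactant at its lowest located minimum at ωB97M-V/def2-TZVP//B3LYP-D3(BJ)/def2-SVP in the gas phase that comes to 23.9 kcal/mol. Going from electronic energy to electronic energy with zero-point energy at B3LYP-D3(BJ)/def2-SVP in the gas phase lowers the barrier, counted from the reactant at its lowest located minimum, by 2.3 kcal/mol. Enthalpy comes next, with a barrier in enthalpy above the reactant at its lowest located minimum at ωB97M-V/def2-TZVP//B3LYP-D3(BJ)/def2-SVP in the gas phase that comes to 23.0 kcal/mol. Going from electronic energy to enthalpy at B3LYP-D3(BJ)/def2-SVP in the gas phase lowers the barrier, counted from the reactant at its lowest located minimum, by 3.3 kcal/mol.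

Free energy in the harmonic treatment yields a barrier in free energy (harmonic, 1 atm) above the reactant at its lowest located minimum at ωB97M-V/def2-TZVP//B3LYP-D3(BJ)/def2-SVP in the gas phase that comes to 25.8 kcal/mol. Going from electronic energy to free energy (harmonic, 1 atm) at B3LYP-D3(BJ)/def2-SVP in the gas phase moves the barrier, counted from the reactant at its lowest located minimum, by 0.4 kcal/mol, which counts as about the same. Treating the low modes after Grimme brings a barrier in free energy (low modes after Grimme, 1 atm) above the reactant at its lowest located minimum at ωB97M-V/def2-TZVP//B3LYP-D3(BJ)/def2-SVP in the gas phase that comes to 25.3 kcal/mol. Going from electronic energy to free energy (low modes after Grimme, 1 atm) at B3LYP-D3(BJ)/def2-SVP in the gas phase moves the barrier, counted from the reactant at its lowest located minimum, by 1.0 kcal/mol, which counts as about the same. The standard state is the last term to vary. The harmonic treatment at the other standard state shows a barrier in free energy (harmonic, 1 M) above the reactant at its lowest located minimum at ωB97M-V/def2-TZVP//B3LYP-D3(BJ)/def2-SVP in the gas phase that comes to 25.8 kcal/mol. The treatment after Grimme at that standard state shows a barrier in free energy (low modes after Grimme, 1 M) above the reactant at its lowest located minimum at ωB97M-V/def2-TZVP//B3LYP-D3(BJ)/def2-SVP in the gas phase that comes to 25.3 kcal/mol.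

What remains is where the step leads. The step ends with a reaction energy in electronic energy between the minima at the two ends of the path at ωB97M-V/def2-TZVP//B3LYP-D3(BJ)/def2-SVP in the gas phase that comes to -0.7 kcal/mol. It also shows a reaction energy in electronic energy between the minima at the two ends of the path at B3LYP-D3(BJ)/def2-SVP in the gas phase that comes to -2.0 kcal/mol. The step further has a reaction energy in electronic energy between the separate, relaxed molecules of the two sides at ωB97M-V/def2-TZVP//B3LYP-D3(BJ)/def2-SVP in the gas phase that comes to -2.2 kcal/mol. The blind forecast of -1.0 kcal/mol for the reaction energy in electronic energy between the separate, relaxed molecules of the two sides at ωB97M-V/def2-TZVP//B3LYP-D3(BJ)/def2-SVP in the gas phase was 1.2 kcal/mol too high, which counts as a hit.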